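How high is the barrier when a ruthenium hydride passes to a ketone? The step is drawn for a diketone, whose carbonyl carbons each carry a five-membered sulfur ring, and a ruthenium dihydride: `O=C(CC[C:1](c1cccs1)=[O:2])c1cccs1.[RuH2:6]<-1<-2(<-[C-]#[O+])<-[NH:5](CC[P]2(C)C)CC[P]1(C)C>>O=C(CC[C@H:1](c1cccs1)[O-:2])c1cccs1.[RuH+:6]<-1<-2(<-[P](CC[NH:5]2CC[P]1(C)C)(C)C)<-[C-]#[O+]`. The step is the shift of a hydride from a pincer complex of ruthenium to a carbonyl group, as far as the ion pair. As drawn, C1-H6 forms, and Ru6-H6 breaks. The other carbonyl group and its ring stay untouched at the far end of the chain. The neural network potential OrbMol v2 provided both energies and geometries. At the start Ru6 holds carbon monoxide and an amine pincer with two dimethylphosphino arms. Ru6 also holds a second hydride, and H5 sits on N5. The two drawn molecules lie together as a single complex at the start.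

The forecaster was given the drawing, the kind of step, the method and a note on the starting form, but no number. The forecaster reasoned that the hydrides held opposite each other pushed hard on one another, leaving H6 strongly hydridic and loosely held, with the carbon monoxide in the plane doing little to calm that push and the phosphino arms and the amine adding donation. It judged the ketone only moderately electrophilic, as the sulfur ring donates into C1 and loses that conjugation on reaction, but it reasoned that H5 could hydrogen-bond to O2, polarising the carbonyl and supporting the developing alkoxide. It expected a low barrier, the step being outer-sphere with no ligand needing to leave. The forecaster granted that charge separation costs dearly in the gas phase, yet it judged that an alkoxide held tightly by H5 beside the cationic metal would offset much of that cost. It further reasoned that the strong donor opposite the new open site, the relief of the opposed-hydride strain and the new carbon-hydrogen bond would make the step mildly downhill. It expected an early saddle point, with C1-H6 still long and Ru6-H6 only modestly stretched.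

OrbMol v2 aims to copy ωB97M-V/def2-TZVPD, and a small network trained at this level on like steps corrected its electronic energies. The electronic energies include no zero-point energy, while a hydrogen moves in this step. Energies are gas-phase electronic energy, counted from the starting minimum. The calculation places a saddle point 6.0 kcal/mol above the start. A single arrangement and conformer of the partners was followed, and a lower one may exist. The guess for the barrier, 7.0 kcal/mol, lay 1.0 kcal/mol too high. The second minimum sits 1.8 kcal/mol below the first, giving 7.8 kcal/mol for the reverse step. For the end minus the start the guess came to -4.0 kcal/mol, 2.2 kcal/mol too low.

C1-H6 is 1.68 Å in the transition structure. For C1-H6 at the saddle point the guess was 1.66 Å, 0.02 Å too short. Ru6-H6 is 1.76 Å in the transition structure. The forecast of 1.84 Å for Ru6-H6 in the transition state proved 0.08 Å too long. At the saddle point O2···H5 comes to 1.77 Å, and N5-H5 stands at 1.03 Å at the saddle point. At the transition state O2-C1 measures 1.25 Å, and at the transition state Ru6-N5 measures 2.19 Å. The angle Ru6-H6-C1 is 145° in the transition structure, and the angle N5-H5-O2 is 163° at the saddle point.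

In the product form C1 carries the former H6 and O2 is an alkoxide oxygen, while Ru6 holds the remaining hydride, the carbon monoxide and the pincer. At the end H5 is still on N5 and holds O2, and the two ions lie together as a pair. At the end H6 still bridges to Ru6, although the drawing gives no bond. No bond lengths are given for the start and the end, as too few were checked. Only this one step of the cycle was computed.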